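`CC[C@@:7]1(c2ccc(C(C)=O)cc2)[CH2:1][C:9](=O)[O:2]1>>CC[C:7](c1ccc(C(C)=O)cc1)=[CH2:1].O=[C:9]=[O:2]`

`CC[C@@:7]1(c2cc(F)cc(F)c2)[CH2:1][C:9](=O)[O:2]1>>CC[C:7](c1cc(F)cc(F)c1)=[CH2:1].O=[C:9]=[O:2]`

Read from left to right, both reactions drawn here are of one class: each is a loss of carbon dioxide from a beta-lactone ([2+2] cycloreversion to an alkene).

The single change between the two structures is the group on C7, a 4-acetylphenyl group in the 4-acetylphenyl member and a 3,5-difluorophenyl group in the 3,5-difluorophenyl member. C7 is itself a reacting atom, and this group is bonded to it directly. In the 4-acetylphenyl member the benzene ring carries an acetyl group at the position opposite its bond to C7; in the 3,5-difluorophenyl member the ring carries two fluorine atoms, one at each position next but one to that bond. These ring substituents stand on no reacting atom and next to none. Everything else in the drawings is common to the two members. Each reactant is a lactone with a ring of four atoms. Going round the ring, C7 is bonded to the methylene carbon C1, C1 to the carbonyl carbon C9, C9 to the ring oxygen O2, and O2 back to C7. C7 also carries an ethyl group. In both reactions the ring bonds C1-C9 and C7-O2 break. C1-C7 rises to a double bond, and O2-C9 rises to a double bond. The products are an alkene, in which C7 keeps its ethyl group and the group that varies and C1 is a terminal methylene, and carbon dioxide, made of C9, O2 and the carbonyl oxygen of the lactone.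

The zero of both barriers is the reactant at its lowest located minimum; both media use one set of geometries, optimised in the gas phase; the numbers compared are electronic energies at B3LYP-D3(BJ)/def2-SVP; two barriers that lie 1.0 kcal/mol or less apart count as too close to call. In the gas phase one finds a barrier of 32.9 kcal/mol for the 4-acetylphenyl member and of 34.0 kcal/mol for the 3,5-difluorophenyl member, a gap of 1.1 kcal/mol with the 4-acetylphenyl member as the lower. In a conductor-like polarizable continuum model of toluene the calculation gives 29.6 kcal/mol for the 4-acetylphenyl member and 31.1 kcal/mol for the 3,5-difluorophenyl member, a gap of 1.5 kcal/mol with the 4-acetylphenyl member as the lower. The 4-acetylphenyl member's barrier moves by -3.3 kcal/mol from the gas phase to the conductor-like model of toluene, the 3,5-difluorophenyl member's by -2.9 kcal/mol; the gap, the 3,5-difluorophenyl member's barrier less the 4-acetylphenyl member's, goes from +1.1 kcal/mol to +1.5 kcal/mol: a move of 0.4 kcal/mol. Among 196 counted pairs that 106 reactions of the class form, barriers move by 2.2 kcal/mol in the median, gaps by 0.8 kcal/mol, each taken without its sign; in eight of ten pairs the gap moves by 1.6 kcal/mol at most; 151 of the pairs have a gap that is called in the gas phase: in the conductor-like model of toluene the order is kept in 145 of these, turned round in none and too close to call in 6; this pair is one of those counted. When a further pair of the class is taken up, the estimate of the gap in the conductor-like model of toluene is the gap in the gas phase, to within 1.6 kcal/mol in eight cases of ten; the barriers themselves move at least twice as far: 2.2 kcal/mol in the median against 0.8 kcal/mol; how true the continuum model is lies outside these numbers. Here the gap moves by 0.4 kcal/mol, which is within the allowance of 1.6 kcal/mol; the 4-acetylphenyl member has the lower barrier in the gas phase and in the conductor-like model of toluene alike: the order holds.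

How often such an estimate holds was counted on some computed cases of the class; for further cases it may hold less often.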